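Nothing here is taken on trust, so begin with what the drawing itself allows. The reaction as drawn is `C/[N+:4]([CH2-:2])=[CH:1]/[C:3](C)=[O:8].CCO[C:6]#[CH:5]>>CCO[C:6]1=[CH:5][CH2:2][N:4](C)[C@@H:1]1[C:3](C)=[O:8]`. One partner is `C/[N+:4]([CH2-:2])=[CH:1]/[C:3](C)=[O:8]`. Its N4 carries a methyl group and a formal positive charge. On one side of N4 stands C2, a methylene end with a formal negative charge. On the other side stands C1, which has one hydrogen and is double-bonded to N4. C1 also bears the acetyl group, whose carbonyl carbon C3 holds O8 and a methyl group. The other partner is the alkyne `CCO[C:6]#[CH:5]`, with the ethoxy group on C6 and one hydrogen on C5. The step drawn here, read from left to right, is a 1,3-dipolar cycloaddition of an azomethine ylide to an alkyne.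

As drawn, two bonds form: C1-C6 and C2-C5. The product `CCO[C:6]1=[CH:5][CH2:2][N:4](C)[C@@H:1]1[C:3](C)=[O:8]` holds a ring of five atoms. In it the ethoxy group stays on C6, the acetyl group stays on C1 and the methyl group stays on N4. C6-C5, a triple bond in the alkyne, stands there as a double bond, and C1-N4, a double bond in the ylide, as a single bond. The drawing says nothing of energies or of timing, and those need a calculation.

Two conventions come before any number. Unless the sentence names something else, read every energy as electronic energy at B3LYP-D3(BJ)/def2-SVP in the gas phase and every barrier as measured from the complex of the two partners. The bond orders are of Wiberg's kind, in the IAO basis and the charges are IAO charges.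

Where, then, does the transition state lie? 31% of the stretch of the path in which the bonds change lies before the transition state. Now put the ruler on C1-C6 and C2-C5 there: once 31% of the stretch of the path in which the bonds change lies behind, the electronic energy at B3LYP-D3(BJ)/def2-SVP in the gas phase has come to 11.0 kcal/mol above the complex of the two partners; C1-C6 measures 2.41 Å (bond order 0.20), C2-C5 measures 2.43 Å (0.23). Which of the two has come further at that saddle point? At the transition state, C2-C5 and C1-C6 are about equally far along. And how far have the bond changes come on average? Judged by how far the bond changes have come at the transition state, 22% on average (under 40% early, over 60% late), the transition state is early; the per cent of the stretch says where it lies on the way, which is another measure. How high is the barrier? The calculation finds an 11.0 kcal/mol barrier in electronic energy above the complex of the two partners at B3LYP-D3(BJ)/def2-SVP in the gas phase. Beside it stands an 11.4 kcal/mol barrier in electronic energy above the complex of the two partners at ωB97M-V/def2-TZVP//B3LYP-D3(BJ)/def2-SVP in the gas phase.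

Do C1-C6 and C2-C5 change one after the other, or together? Along the path C2-C5 and C1-C6 change together. The path runs in one stage. By what point has each of them made half of its change? C1-C6 has made half of its change by 54% of the stretch of the path in which the bonds change, and C2-C5 has made half of its change by 49% of that stretch.

What do C1-C6 and C2-C5 look like further along? Once 73% of the stretch of the path in which the bonds change lies behind, the electronic energy at B3LYP-D3(BJ)/def2-SVP in the gas phase has come to 21.2 kcal/mol below the complex of the two partners; C1-C6 measures 1.91 Å (bond order 0.72), C2-C5 measures 1.87 Å (0.83). The path goes on beyond the point at 73% of that stretch: the energy there is still 44.6 kcal/mol above the minimum at the product end of the path. The step as drawn has a reaction energy of -65.8 kcal/mol in electronic energy between the minima at the two ends of the path at B3LYP-D3(BJ)/def2-SVP in the gas phase.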